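In `CO[C@@H]1[C@@H](C)[C@:4]2(C)[N:3]=[CH:5][C@H:7]1[N:6]=[N:1]2>>CO[C@@H]1[C@@H](C)[C:4](C)=[N:3][CH:5]=[CH:7]1.[N:6]#[N:1]`, which bonds have to be made and which have to be broken? Take the breaking: C4-N1 and N6-C7 break, and N1 and N6 leave as dinitrogen. What gets made? No new connection between atoms appears anywhere, so all that is made is bond order along links that already stand. C4-N3 rises to a double bond, C7-C5 rises to a double bond, and N1-N6 rises to a triple bond. One bond goes the other way: C5-N3 drops to a single bond.

Now read the reactant. C4 and C7 are the bridgeheads of a bicycle, and three bridges of two atoms each join them. One bridge is N3 and C5, linked by a double bond. The second is N1 and N6, also linked by a double bond. The third is a pair of saturated carbons: the neighbour of C4 carries a methyl group, and the neighbour of C7 carries a methoxy group. C4 carries a methyl group of its own, and C7 carries a hydrogen.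

What happens to the rings? C4, N3, C5, C7, N6 and N1 make up one six-membered ring of the drawn reactant. Take N1 and N6 away and the bicycle opens to a single six-membered ring of C4, N3, C5, C7 and the two saturated carbons. In that ring C4-N3 and C7-C5 are the double bonds, and C5-N3 is the single bond joining them. C4 and C7 are stereocentres in the reactant and are stereocentres no longer in the product. All of this is one step, with one saddle point between the bridged reactant and the two products. How high is that saddle point?

No structure was relaxed in a solvent: each number there rests on single points at the gas-phase geometries and is set against the gas phase; energies are electronic, at B3LYP-D3(BJ)/def2-SVP, the barrier counted from the minimum at the reactant end of the path; 0.5 kcal/mol or less counts as about the same. The reactant end of this path is the bicycle you have just read. This step has a barrier of 6.9 kcal/mol in the gas phase in the calculation. In the conductor-like model acetonitrile raises the barrier by 1.8 kcal/mol and toluene raises it by 1.0 kcal/mol. The reactant holds N1 and N6 in a bridge, and the product side holds them as dinitrogen. In SMD acetonitrile raises the barrier by 2.3 kcal/mol and toluene raises it by 1.1 kcal/mol. The conductor-like model and SMD lie within 0.5 kcal/mol of each other in the barrier, for each solvent. Charges are IAO charges. The labelled atoms are the bridgehead carbons C4 and C7, the carbon C5 and the nitrogens N1, N3 and N6; at them C4-N1 and N6-C7 break, C4-N3 and C7-C5 rise to double bonds, N1-N6 rises to a triple bond and C5-N3 drops to a single bond. At the transition state the labelled atoms bear about as much charge, signs aside, as at the reactant end of the path. Take 100 steps computed alike whose labelled atoms bear about as much charge, signs aside, at the transition state: acetonitrile in the conductor-like model lowers the barrier in 51 of them, leaves it about the same in 33 and raises it in 16; this step is among the 16 with the higher barrier; in SMD acetonitrile raises this step's barrier.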